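`C[C:7](=[CH2:8])[CH2:1][S@@:9](C)=[N:3]C(=O)c1cccc(F)c1`

Look at C8-N3 and C1-S9 in `C[C:7](=[CH2:8])[CH2:1][S@@:9](C)=[N:3]C(=O)c1cccc(F)c1>>C[C:7]([CH2:8][N:3](C(=O)c1cccc(F)c1)[S:9]C)=[CH2:1]`: C8-N3 forms and C1-S9 breaks. The allyl unit lets go of sulfur at C1 and takes nitrogen at its other end, C8. The double bond moves along the chain as well: C8-C7 drops to a single bond and C7-C1 rises to a double bond, while N3-S9 drops to a single bond. Sulfur keeps its methyl group, and nitrogen keeps its benzoyl group with the fluorine on the ring.

As drawn, from left to right, this step is a [2,3] rearrangement of an allyl sulfilimine to an N-allyl sulfenamide.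

As a synthetic chemist I want one figure for this step, yet one saddle point can carry several. How high is the climb in bare electronic energy? Where does it stand once vibrations and temperature enter? And from which point on the reactant side is it counted?

Unless the sentence names something else, read every energy as electronic energy at ωB97M-V/def2-TZVP on geometries from B3LYP-D3(BJ)/def2-SVP in the gas phase and every barrier as measured from the reactant at its lowest located minimum. The calculation finds a 27.2 kcal/mol barrier at ωB97M-V/def2-TZVP//B3LYP-D3(BJ)/def2-SVP in the gas phase, in electronic energy, above the reactant at its lowest located minimum.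

Now walk through the kinds of energy, one at a time. With zero-point energy included, the saddle point stands at a 26.1 kcal/mol barrier at ωB97M-V/def2-TZVP//B3LYP-D3(BJ)/def2-SVP in the gas phase, in electronic energy with zero-point energy, above the reactant at its lowest located minimum. Enthalpy comes next, with a 25.9 kcal/mol barrier at ωB97M-V/def2-TZVP//B3LYP-D3(BJ)/def2-SVP in the gas phase, in enthalpy, above the reactant at its lowest located minimum. At B3LYP-D3(BJ)/def2-SVP in the gas phase, enthalpy in place of electronic energy lowers the barrier, counted from the reactant at its lowest located minimum, by 1.3 kcal/mol. Harmonic free energy then gives a 27.0 kcal/mol barrier at ωB97M-V/def2-TZVP//B3LYP-D3(BJ)/def2-SVP in the gas phase, in free energy (harmonic, 1 atm), above the reactant at its lowest located minimum.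

The harmonic picture can be refined for soft vibrations. In the treatment of low modes after Grimme, each vibration's entropy lies between that of a harmonic oscillator and that of a free rotor, the softer the vibration the closer to the rotor, while zero-point energy and enthalpy stay harmonic. That treatment gives a 26.5 kcal/mol barrier at ωB97M-V/def2-TZVP//B3LYP-D3(BJ)/def2-SVP in the gas phase, in free energy (low modes after Grimme, 1 atm), above the reactant at its lowest located minimum. At B3LYP-D3(BJ)/def2-SVP in the gas phase, free energy (low modes after Grimme, 1 atm) in place of electronic energy moves the barrier, counted from the reactant at its lowest located minimum, by 0.7 kcal/mol: the two values count as about the same.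

The standard state is the final setting to change. The harmonic route then gives a 27.0 kcal/mol barrier at ωB97M-V/def2-TZVP//B3LYP-D3(BJ)/def2-SVP in the gas phase, in free energy (harmonic, 1 M), above the reactant at its lowest located minimum. The route with low modes after Grimme gives a 26.5 kcal/mol barrier at ωB97M-V/def2-TZVP//B3LYP-D3(BJ)/def2-SVP in the gas phase, in free energy (low modes after Grimme, 1 M), above the reactant at its lowest located minimum.

Then there is the starting point of the count. Only one molecule, `C=C(C)C[S@@](C)=NC(=O)c1cccc(F)c1`, enters this step. The minimum at the reactant end of the path is a starting point of its own, and from there the calculation has a 25.6 kcal/mol barrier at ωB97M-V/def2-TZVP//B3LYP-D3(BJ)/def2-SVP in the gas phase, in electronic energy, above the minimum at the reactant end of the path.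

Where does the step lead? It ends at `C=C(C)CN(SC)C(=O)c1cccc(F)c1`. The step has a reaction energy of -13.1 kcal/mol at ωB97M-V/def2-TZVP//B3LYP-D3(BJ)/def2-SVP in the gas phase, in electronic energy, between the minima at the two ends of the path. It also shows a reaction energy of -19.0 kcal/mol at B3LYP-D3(BJ)/def2-SVP in the gas phase, in electronic energy, between the minima at the two ends of the path.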